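`C/[N:1]=[C:2](C)/[CH:6]=[C:4](/Cl)[CH3:5]`

Question: how high is the barrier of the step below at each of three levels of theory, and what reaction energy goes with it?

Answer: nitrogen N1 carries a methyl group and is double-bonded to C2. C2 carries a second methyl group and is joined to C6, which is double-bonded to C4. C4 carries the chlorine and the methyl carbon C5, and C5 holds H5, the hydrogen that moves. As drawn, the reaction is `C/[N:1]=[C:2](C)/[CH:6]=[C:4](/Cl)[CH3:5]>>C[NH:1]/[C:2](C)=[CH:6]\[C:4](Cl)=[CH2:5]`. H5-C5 breaks and H5-N1 forms. On the drawn structures, C5-C4 rises to a double bond and C6-C2 rises to a double bond, and C4-C6 drops to a single bond and C2-N1 drops to a single bond.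

As drawn, from left to right, this step is a [1,5] sigmatropic shift of hydrogen from a methyl group, cis to the imine carbon and facing the lone pair of nitrogen, to the nitrogen of a 1-azadiene, giving a dienamine.

The saddle point and the minima on both sides were optimised at B3LYP-D3(BJ)/def2-SVP, and every other level here is a single point on those geometries. Two things stay open from the drawing alone. How high above the reactant does the saddle point stand, and how far apart in energy do the two ends of the step lie?

what follows is electronic energy at B3LYP-D3(BJ)/def2-SVP in the gas phase, with each barrier counted from the reactant at its lowest located minimum, wherever nothing else is named. The calculation finds a 22.2 kcal/mol barrier above the reactant at its lowest located minimum, in electronic energy at B3LYP-D3(BJ)/def2-SVP in the gas phase. Between the two ends of the step it places a reaction energy of 0.6 kcal/mol between the reactant and the product, each at its lowest located minimum, in electronic energy at B3LYP-D3(BJ)/def2-SVP in the gas phase.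

The next question concerns the functional: what do these geometries give when the basis set stays and the functional is changed? On the same geometries the answer is a 23.6 kcal/mol barrier above the reactant at its lowest located minimum, in electronic energy at ωB97X-D/def2-SVP//B3LYP-D3(BJ)/def2-SVP in the gas phase. For the two ends of the step there is a reaction energy of 1.5 kcal/mol between the reactant and the product, each at its lowest located minimum, in electronic energy at ωB97X-D/def2-SVP//B3LYP-D3(BJ)/def2-SVP in the gas phase. With B3LYP-D3(BJ)/def2-SVP as the reference, ωB97X-D/def2-SVP//B3LYP-D3(BJ)/def2-SVP gives a barrier, counted from the reactant at its lowest located minimum, that is 1.4 kcal/mol higher, in electronic energy in the gas phase.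

The last question concerns the basis set: what comes out when this second functional stays and the basis set is changed? On those geometries the answer this time is a 25.1 kcal/mol barrier above the reactant at its lowest located minimum, in electronic energy at ωB97X-D/def2-TZVP//B3LYP-D3(BJ)/def2-SVP in the gas phase. For the two ends of the step there is a reaction energy of 2.5 kcal/mol between the reactant and the product, each at its lowest located minimum, in electronic energy at ωB97X-D/def2-TZVP//B3LYP-D3(BJ)/def2-SVP in the gas phase. With B3LYP-D3(BJ)/def2-SVP as the reference, ωB97X-D/def2-TZVP//B3LYP-D3(BJ)/def2-SVP gives a barrier, counted from the reactant at its lowest located minimum, that is 2.9 kcal/mol higher, in electronic energy in the gas phase.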